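In `COC[C:2]#[N+:1][N-:6][CH:9]=[C:10](C)[CH3:4]>>COC/[CH:2]=[N:1]/[N:6]=[CH:9]\[C:10](C)=[CH2:4]`, the bonds to be made and broken are H4-C2 and H4-C4. As drawn, from left to right, this step is a [1,6] shift of hydrogen from a methyl group, cis to the dipole on the far carbon of the vinyl group, to the nitrile carbon of an N-vinyl nitrile imine, giving an azine. This shift is one of two rival steps of this nitrile imine, and this calculation does not show it to beat the other, ring closure to a 4H-pyrazole. The reactant carries a methoxymethyl group on C2, and C2 is triply bonded to N1. N1 bears the formal positive charge and N6 the formal negative charge; N6 is bonded to C9, a vinyl carbon with one hydrogen. C9 is double-bonded to C10, which holds two methyl groups, one of them C4. H4 starts on C4 and passes to C2. C4 keeps two hydrogens and becomes a methylene end: C4-C10 rises to a double bond, and C10-C9 drops to a single bond. C9-N6 rises to a double bond. N1-C2 is drawn triple in the reactant and double in the product, where C2 carries the former H4 and the methoxymethyl group. The product shows no formal charges. A barrier is counted from the reactant at its lowest located minimum; the barriers told here are electronic energies, all at B3LYP-D3(BJ)/def2-SVP; nothing was optimised in a solvent model: the gas-phase geometries are kept, and the energy in such a model is computed on them as they are. For this step the calculation gives a barrier of 26.5 kcal/mol in the gas phase and of 26.2 kcal/mol in a conductor-like polarizable continuum model of toluene; that makes a shift of -0.3 kcal/mol. Looking at all 99 counted steps of this class, the shift of the barrier has -0.3 kcal/mol as its median and -0.5 kcal/mol to -0.1 kcal/mol as the span of eight in ten; this step is one of the counted; it lies within that span. If a further step of this class is in question, its barrier in the gas phase less 0.3 kcal/mol stands for the one in the conductor-like model of toluene, in most cases within 0.2 kcal/mol, the span's greatest distance from the median; the margin tells how well the one medium's barrier can stand in for the other's, nothing on the continuum model's accuracy; more than half of the median shift is margin here (0.2 kcal/mol of 0.3 kcal/mol): the direction carries to a further step, the size much less so. Put to this step, the rule gives 26.5 kcal/mol less 0.3 kcal/mol, or 26.2 kcal/mol: to the tenth the barrier computed in the conductor-like model of toluene; with nothing taken off the gap would be 0.3 kcal/mol.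

How often such an estimate holds was counted on some computed cases of the class; for further cases it may hold less often.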